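A: Start from `C/[N:3]=[C:1](/N)[CH:9]=[C:8](C)C`. N3 carries a methyl group and is double-bonded to C1. C1 also bears an amino group and is joined to C9, a carbon with one hydrogen. C9 is double-bonded to C8, and C8 holds two methyl groups.

B: And the other end, `C[N:3]1[C:8](C)(C)[CH:9]=[C:1]1N`?

A: There N3 is bonded to C8, so a ring has closed. The new bond is C8-N3. C8-C9 drops to a single bond, C1-C9 rises to a double bond, and C1-N3 drops to a single bond. The amino group stays on C1, the two methyl groups stay on C8, and the methyl group stays on N3.

B: So the chain N3, C1, C9, C8 joins its own ends. What do the reacting atoms look like at the saddle point?

A: They form a ring of four atoms there.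

B: Then the questions. How high is the barrier at the level that found the geometries? What do the other levels give as single points on those geometries? Which way does the reaction energy go?

A: The conventions come before any energy: the level is B3LYP-D3(BJ)/def2-SVP in the gas phase and the energies are given in electronic energy, unless something else is named; a barrier is counted from the minimum at the reactant end of the path.

B: Good. The barriers, then, one level after another.

A: For the closure of C8-N3, on the geometries optimised at B3LYP-D3(BJ)/def2-SVP, the saddle point's and those of the minima on both sides, the barrier in electronic energy above the minimum at the reactant end of the path in the gas phase comes to 57.1 kcal/mol at B3LYP-D3(BJ)/def2-SVP, 57.9 kcal/mol at B3LYP/def2-SVP and 59.4 kcal/mol at ωB97M-V/def2-TZVP.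

B: And the reaction energies, in that order of levels?

A: For the geometry's own level the calculation gives a reaction energy of 20.8 kcal/mol in electronic energy between the minima at the two ends of the path at B3LYP-D3(BJ)/def2-SVP in the gas phase. The calculation then gives a reaction energy of 20.9 kcal/mol in electronic energy between the minima at the two ends of the path at B3LYP/def2-SVP//B3LYP-D3(BJ)/def2-SVP in the gas phase. The third value from the calculation is a reaction energy of 19.3 kcal/mol in electronic energy between the minima at the two ends of the path at ωB97M-V/def2-TZVP//B3LYP-D3(BJ)/def2-SVP in the gas phase.

B: Now the shifts in the barrier against the geometry's own level. What does the dispersion term do?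

A: According to the calculation, at B3LYP-D3(BJ)/def2-SVP, in electronic energy, the D3(BJ) dispersion term moves the barrier, counted from the minimum at the reactant end of the path, by 0.8 kcal/mol, which counts as about the same.

B: And the step to the remaining level?

A: According to the calculation, in electronic energy in the gas phase, the change from B3LYP-D3(BJ)/def2-SVP to ωB97M-V/def2-TZVP//B3LYP-D3(BJ)/def2-SVP raises the barrier, counted from the minimum at the reactant end of the path, by 2.3 kcal/mol.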